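`C=[C:3]([N:8]=[C:2](O)O)[NH2:6]`

Reading the left-hand structure, C3 carries an amino group, N6, and a methylene end, and its third neighbour is N8, while C2, on the other side of N8, carries two hydroxyl groups: `C=[C:3]([N:8]=[C:2](O)O)[NH2:6]>>C=[C:3]=[N:8][C:2](O)(O)[NH2:6]`. In this step a carbon-nitrogen bond forms, a carbon-nitrogen bond breaks, a carbon-nitrogen single bond becomes a double bond and a carbon-nitrogen double bond becomes a single bond; the steps of its class, steps that start from one molecule, taken from a public data set and computed anew, all share this pattern of bonds between the same elements. The class takes in which changing bonds share an atom and leaves out all else in a structure; in size the members go up to 10 non-hydrogen atoms.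

The reactant is an open chain with seven non-hydrogen atoms and no ring. The methylene carbon is double-bonded to C3, C3 is singly bonded to N8, and N8 is double-bonded to C2. N6 is a primary amino group with two hydrogens on it, and it is attached to C3 alone. N8 carries no hydrogen, and neither does C2, whose three neighbours are N8 and the two oxygens. The amino group is the part that travels: it moves from C3 to C2, the carbon two bonds away through N8. C2-N6 forms and C3-N6 breaks. C2-N8 drops to a single bond, and C3-N8 rises to a double bond. At the saddle point the reacting atoms C2, N6, C3 and N8 form a ring of four atoms. What is new in the product is a ketenimine, with double bonds running from the methylene carbon through C3 to N8, and C2 now bears N6, N8 and the two hydroxyl groups on four single bonds.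

Gas phase, electronic energies, barriers from the minimum at the reactant end of the path; the geometries come from B3LYP-D3(BJ)/def2-SVP. This step's barrier is 61.0 kcal/mol at B3LYP-D3(BJ)/def2-SVP and 56.6 kcal/mol at ωB97M-V/def2-TZVP: it moves by -4.4 kcal/mol. The class's own record, 116 steps computed alike: a median move of -1.3 kcal/mol, eight of ten from -3.4 kcal/mol to +0.4 kcal/mol: this step lies under the lower end of that span. A median move of -1.3 kcal/mol is less than the scatter around it: the allowance counts for more than the median; for a next step of this class computed alike, add the class's median to its barrier at B3LYP-D3(BJ)/def2-SVP and allow 2.1 kcal/mol either way for the barrier at ωB97M-V/def2-TZVP: eight of ten or more of the counted steps lay inside. This step's own barriers, 61.0 kcal/mol at B3LYP-D3(BJ)/def2-SVP and 56.6 kcal/mol at ωB97M-V/def2-TZVP, differ by 4.4 kcal/mol; once the median is added the distance is 3.1 kcal/mol (the sum: 59.7 kcal/mol): outside the allowance. The 116 steps counted include this step.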